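The drawing `CS[C@@]1(C)C[C@H:6]2[CH:3]=[CH:2][C@@H:4]1[N:9]=[N:8]2>>CS[C@@]1(C)C[CH:6]=[CH:3][CH:2]=[CH:4]1.[N:8]#[N:9]` places a ring carbon bearing a methyl group and a methylthio group next to C4, and a ring methylene group next to C6. C4 and C6 each carry one hydrogen, and each bears a nitrogen: N9 on C4 and N8 on C6. A nitrogen-nitrogen double bond joins N8 to N9, giving a two-atom link between C4 and C6. On the other side, C2 and C3, each with one hydrogen, share a carbon-carbon double bond that links the same two carbons by a second path. The carbons C2, C3, C4 and C6, the methylene carbon and the carbon bearing sulfur make up a six-membered ring. In the reaction, C6-N8 breaks and N9-C4 breaks, and the two nitrogen atoms leave as a free molecule of dinitrogen, in which N8-N9 rises to a triple bond. In the six-membered ring, C6-C3 rises to a double bond, C4-C2 rises to a double bond, and C2-C3 drops to a single bond. The new diene has C4 and C6 as its two ends, each bearing one hydrogen and no nitrogen. For this reaction's class there is a card (a summary in numbers, counted over reactions of one class), made from 37 reactions that we computed ourselves; as drawn, each is a retro-Diels-Alder loss of dinitrogen from the bridged adduct of an azine and an alkene or allene; they all start from the adduct of 3-methyl-1,2,4,5-tetrazine, pyridazine or a 1,2,4-triazine, and ethene, a monosubstituted alkene, an (E)-1,2-disubstituted alkene, a 1,1-disubstituted alkene or a cyclopropene; their size: 9 to 12 non-hydrogen atoms in all. Measured from the minimum at the reactant end of the path, every barrier here is an electronic energy at ωB97M-V/def2-TZVP//B3LYP-D3(BJ)/def2-SVP in the gas phase. Half of the card's barriers lie under 10.0 kcal/mol, half over it; the middle eight tenths reach from 8.8 kcal/mol to 11.4 kcal/mol. Tried on its own members, each left out in turn, the median of the others misses the calculated barrier by 0.8 kcal/mol on the mean; 92% of these estimates lie within two kcal/mol. Made without this reaction, the estimate is 10.0 kcal/mol. Computed for this reaction itself, the barrier is 8.4 kcal/mol. Against the card's middle eight tenths this barrier lies under the span's lower end. The estimate missed by 1.6 kcal/mol, too high; that is larger than the card's mean error of 0.8 kcal/mol. For the two breaking bonds the card keeps two counts: one of the shorter and one of the longer in each reaction; at the saddle point, the shorter breaking bond (C6-N8 here) measures 1.79 Å to 1.82 Å in eight of ten of the card's reactions, 1.81 Å by the card's estimate and 1.78 Å in the calculation; the longer breaking bond (N9-C4 here) measures 1.81 Å to 1.84 Å in eight of ten of the card's reactions, 1.83 Å by the card's estimate and 1.82 Å in the calculation.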